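Question: what does "the barrier" of the rearrangement `C/[CH:6]=[CH:5]/[CH2:1][O:8]/[CH:7]=[CH:2]\c1ccoc1>>C[C@H:6]([CH:5]=[CH2:1])[C@H:2](c1ccoc1)[CH:7]=[O:8]` amount to, and from where and at which level is it counted?

Answer. In the reactant `C/[CH:6]=[CH:5]/[CH2:1][O:8]/[CH:7]=[CH:2]\c1ccoc1` an ether oxygen, O8, links an allyl part to a vinyl part. C6 carries a methyl group. C2 carries a furyl ring of five atoms. In the step C2-C6 forms and O8-C1 breaks. C7-O8 rises to a double bond and C1-C5 rises to a double bond, while C2-C7 drops to a single bond and C5-C6 drops to a single bond. The product `C[C@H:6]([CH:5]=[CH2:1])[C@H:2](c1ccoc1)[CH:7]=[O:8]` is an aldehyde with a terminal alkene, and C2 and C6 are its stereocentres. At the transition state the reacting atoms form a ring of six atoms in a boat shape.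

The forecaster reasoned that the methyl group and the furyl group would stabilise the character developing at the two termini. It thought that the furyl group would give up part of its conjugation as C2 pyramidalises, but that on balance it would lower the barrier slightly. The boat shape was expected to cost extra energy through eclipsing and through a contact between the two substituents. For the reaction energy the forecaster argued that the new carbonyl group should pull the step strongly toward the product. It expected the lost furyl conjugation and the less substituted alkene to trim that gain.

The convention comes next: barriers are counted from the reactant at its lowest located minimum; unless something else is named they are given in electronic energy, in the gas phase, at ωB97M-V/def2-TZVP//B3LYP-D3(BJ)/def2-SVP. With this convention the saddle point has a barrier in electronic energy above the reactant at its lowest located minimum at ωB97M-V/def2-TZVP//B3LYP-D3(BJ)/def2-SVP in the gas phase that comes to 34.4 kcal/mol. On that height, the blind forecast of 33.0 kcal/mol for the barrier in electronic energy above the reactant at its lowest located minimum at ωB97M-V/def2-TZVP//B3LYP-D3(BJ)/def2-SVP in the gas phase was 1.4 kcal/mol too low, which counts as a hit. The aldehyde is reached with a -13.4 kcal/mol reaction energy in electronic energy between the separate, relaxed molecules of the two sides at ωB97M-V/def2-TZVP//B3LYP-D3(BJ)/def2-SVP in the gas phase. The blind forecast of -15.0 kcal/mol for the reaction energy in electronic energy between the separate, relaxed molecules of the two sides at ωB97M-V/def2-TZVP//B3LYP-D3(BJ)/def2-SVP in the gas phase was 1.6 kcal/mol too low, which counts as a hit.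

A second starting point is the minimum at the reactant end of the path, and counting from it gives a barrier in electronic energy above the minimum at the reactant end of the path at ωB97M-V/def2-TZVP//B3LYP-D3(BJ)/def2-SVP in the gas phase that comes to 31.0 kcal/mol.

Now the level is varied on the same geometries: the barrier in electronic energy above the reactant at its lowest located minimum in the gas phase, always with the saddle point and the minima on both sides as optimised at B3LYP-D3(BJ)/def2-SVP, comes to 26.8 kcal/mol at B3LYP-D3(BJ)/def2-SVP, 30.3 kcal/mol at B3LYP/6-31G(d), 24.9 kcal/mol at B3LYP-D3(BJ)/6-31G(d), 31.2 kcal/mol at PBE0-D3(BJ)/def2-SVP and 34.4 kcal/mol at ωB97M-V/def2-TZVP. Against the geometry's own level, in electronic energy in the gas phase, the change from B3LYP-D3(BJ)/def2-SVP to B3LYP/6-31G(d)//B3LYP-D3(BJ)/def2-SVP raises the barrier, counted from the reactant at its lowest located minimum, by 3.5 kcal/mol. With the dispersion term kept, in electronic energy in the gas phase, the change from B3LYP-D3(BJ)/def2-SVP to B3LYP-D3(BJ)/6-31G(d)//B3LYP-D3(BJ)/def2-SVP lowers the barrier, counted from the reactant at its lowest located minimum, by 1.9 kcal/mol. For the other functional, in electronic energy in the gas phase, the change from B3LYP-D3(BJ)/def2-SVP to PBE0-D3(BJ)/def2-SVP//B3LYP-D3(BJ)/def2-SVP raises the barrier, counted from the reactant at its lowest located minimum, by 4.4 kcal/mol.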